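I start with the two molecules as drawn. One is `COc1ccc([CH:7]=[N+:3]=[N-:1])cc1`. C7 carries a hydrogen and the benzene ring, and that ring holds a methoxy group at the position opposite C7. C7 is double-bonded to N3, N3 is double-bonded to N1. N3 is drawn with a positive formal charge, N1 with a negative one. N1 is the open end of the chain.

The other molecule is `Br[C:4]#[CH:8]`. It is an alkyne of two carbons. C4 bears the bromine. C8 bears a hydrogen.

Now the product, `COc1ccc([C@@H:7]2[N:3]=[N:1][C:4](Br)=[CH:8]2)cc1`. I follow the labels. C7 is joined to C8. N1 is joined to C4. So two bonds form: C7-C8 forms, and N1-C4 forms. No bond breaks. C7-N3 drops to a single bond. The triple bond C8-C4 is drawn double in the product. The formal charges on the nitrogens are gone. C7 keeps its hydrogen and its aryl group and is now a stereocentre.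

I count the atoms that take part: C7, N3, N1, C4, C8. At the saddle point the reacting atoms form a ring of five atoms.

The saddle point and the minima on both sides were optimised at B3LYP-D3(BJ)/def2-SVP in the gas phase. Every other level is a single point on those geometries.

What is open? How high is the barrier at the geometry's own level? What does each of the other three levels do to that number? And what does the reaction energy look like at each of them?

I fix the convention: unless something else is named, an energy here is an electronic energy at B3LYP-D3(BJ)/def2-SVP in the gas phase, and a barrier is counted from the separated molecules.

Shifts come ahead of the barriers themselves. I take one family of levels with its two basis sets, then the remaining level. Set against B3LYP-D3(BJ)/def2-SVP, M06-2X/6-31G(d)//B3LYP-D3(BJ)/def2-SVP raises the barrier, counted from the separated molecules, by 1.7 kcal/mol, both in electronic energy in the gas phase. Next basis set: set against B3LYP-D3(BJ)/def2-SVP, M06-2X/def2-TZVP//B3LYP-D3(BJ)/def2-SVP raises the barrier, counted from the separated molecules, by 5.0 kcal/mol, both in electronic energy in the gas phase. Then the remaining level: set against B3LYP-D3(BJ)/def2-SVP, ωB97X-D/def2-SVP//B3LYP-D3(BJ)/def2-SVP raises the barrier, counted from the separated molecules, by 3.2 kcal/mol, both in electronic energy in the gas phase.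

Now the barriers, in the same order. With the saddle point and the minima on both sides kept as optimised at B3LYP-D3(BJ)/def2-SVP, the barrier in electronic energy above the separated molecules in the gas phase comes to 11.5 kcal/mol at B3LYP-D3(BJ)/def2-SVP, 13.3 kcal/mol at M06-2X/6-31G(d), 16.6 kcal/mol at M06-2X/def2-TZVP and 14.7 kcal/mol at ωB97X-D/def2-SVP.

Reaction energies get their own pass. The geometry's own level yields a reaction energy of -53.7 kcal/mol in electronic energy between the separate, relaxed molecules of the two sides at B3LYP-D3(BJ)/def2-SVP in the gas phase. The second level in my order has a reaction energy of -60.8 kcal/mol in electronic energy between the separate, relaxed molecules of the two sides at M06-2X/6-31G(d)//B3LYP-D3(BJ)/def2-SVP in the gas phase. The third comes out with a reaction energy of -52.2 kcal/mol in electronic energy between the separate, relaxed molecules of the two sides at M06-2X/def2-TZVP//B3LYP-D3(BJ)/def2-SVP in the gas phase. For the fourth I write down a reaction energy of -59.7 kcal/mol in electronic energy between the separate, relaxed molecules of the two sides at ωB97X-D/def2-SVP//B3LYP-D3(BJ)/def2-SVP in the gas phase.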